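Read from the drawn reaction, `N(C([C@@]1(C)OC1)=O)(C[CH:1]=[CH2:4])c1cc(c([N+]([O-])=O)c[c:3]1)C(F)(F)F>>C([C@]1(C)CO1)(=O)N1c2cc(c([N+]([O-])=O)c[c:3]2[C@@H:1](C1)[CH2:4])C(F)(F)F`, the amide nitrogen of the reactant carries both reacting sites. One substituent on this nitrogen is the aromatic ring, and the ring carbon bonded to it has C3 as a neighbour. C3 bears the unpaired electron, and its other neighbour is a ring carbon with one hydrogen. The trifluoromethyl group stands para to C3 and the nitro group meta to it. The second substituent on the nitrogen is a methylene group bonded to C1. C1 carries one hydrogen and is double-bonded to the terminal carbon C4. The third substituent is a carbonyl group, bonded to an epoxide carbon that also bears a methyl group; this epoxide ring appears unchanged on both sides of the arrow. C1-C3 forms as the one new bond, and C4-C1 drops to a single bond. In the product, C4 is a methylene group bearing the unpaired electron. As drawn, the step is an attack of an aryl radical on an allyl group that makes a five-membered ring.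

How long is the forming bond at the saddle point, and how far has C4-C1 stretched there? The optimised structures have C1-C3 measuring 2.34 Å at the saddle point, against C1-C3 at 1.51 Å at the path's product end. For the other bond, the computation finds C4-C1 at 1.32 Å at the start of the path, C4-C1 at 1.34 Å at the saddle and C4-C1 at 1.48 Å at the path's product end.

What is the barrier, and where does the step come out in energy? For these questions, energies are gas-phase electronic energy, measured from the minimum at the start of the path. A neural network potential named OrbMol v2 provided both energies and geometries. The computation shows a barrier that comes to 1.3 kcal/mol. For the step as a whole, the computed result is a reaction energy that comes to -37.4 kcal/mol between the minima at either end. The path began from one starting conformer. The potential was trained to match ωB97M-V with def2-TZVPD.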